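Looking at `C[Si](C)(C)C/[C:2](=[N:1]\C)[O:8][C:4](C)=O>>C[Si](C)(C)C[C:2]([N:1](C)[C:4](C)=O)=[O:8]`, the forecaster reasoned that the imine nitrogen N1 would attack the acetyl carbon C4 while O8 would let go of C4 in one move. As drawn, from left to right, this step is a Mumm rearrangement.

Let us read the board before we go further. On the left, O8 is joined to both C2 and C4. C2 carries the trimethylsilylmethyl group and a double bond to N1, N1 carries a methyl group, and C4 carries a methyl group and its own carbonyl oxygen. On the right, N1 is joined to C2, to C4 and to its methyl group, and C2 has a double bond to O8. So N1-C4 forms, O8-C4 breaks, C2-O8 rises to a double bond and C2-N1 drops to a single bond. We can trace the acetyl group with a finger: it leaves O8 and lands on N1. The silicon stays on its methylene, and none of the bonds that change touches it.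

We write three questions on the board: how high is the climb, how long are the two partial bonds, and where on the path does the saddle point sit?

The forecaster pictured N1, C2, O8 and C4 sharing one ring at the saddle point. It expected poor orbital overlap in a ring of that kind. It reasoned that this should make the climb costly. The forecaster judged the step downhill because an imide would replace an imidate ester. It expected that driving force to pull the barrier down again. For the geometry, the forecaster expected a long forming N1-C4 bond. It expected O8-C4 to be stretched from its normal ester length. It pictured the two partial bonds as roughly balanced, so the saddle point should sit near the middle of the path.

We begin with the energy scale. Energies are given in electronic energy at ωB97M-V/def2-TZVP//B3LYP-D3(BJ)/def2-SVP in the gas phase, unless something else is named, and a barrier is counted from the minimum at the reactant end of the path. The climb comes out as an 18.7 kcal/mol barrier in electronic energy above the minimum at the reactant end of the path at ωB97M-V/def2-TZVP//B3LYP-D3(BJ)/def2-SVP in the gas phase. The blind forecast of 28.0 kcal/mol for the barrier in electronic energy above the minimum at the reactant end of the path at ωB97M-V/def2-TZVP//B3LYP-D3(BJ)/def2-SVP in the gas phase lies 9.3 kcal/mol over the calculated value. Across the whole step we then have a reaction energy in electronic energy between the minima at the two ends of the path at ωB97M-V/def2-TZVP//B3LYP-D3(BJ)/def2-SVP in the gas phase that comes to -15.6 kcal/mol.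

Next we fix the convention for the atoms and bonds. Charges are IAO charges and bond orders are Wiberg bond orders in the IAO basis, at B3LYP-D3(BJ)/def2-SVP.

We take the bond to nitrogen and pick up the marker again. The optimised structures have N1-C4 measuring 1.42 Å at the product end of the path and N1-C4 measuring 1.88 Å at the transition state. The forecast of 1.97 Å for N1-C4 is 0.09 Å longer than the calculated value and counts as a hit.

On the oxygen side, the calculation has O8-C4 measuring 1.36 Å at the reactant end of the path and O8-C4 measuring 1.71 Å at the transition state. The forecast of 1.78 Å for O8-C4 is 0.07 Å longer than the calculated value and counts as a hit.

What about the charges on the atoms of the moving group's two anchors? We write down -0.35 e on O8 at the reactant end of the path and -0.44 e on O8 at the transition state. Beside them go -0.29 e on N1 at the reactant end of the path and -0.28 e on N1 at the transition state. The acetyl carbon shows 0.53 e on C4 at the reactant end of the path and 0.51 e on C4 at the transition state.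

How far have the bonds come? The two partial bonds carry N1-C4 with a bond order of 0.44 and O8-C4 with a bond order of 0.52. Around C2 we find C2-O8 with a bond order of 1.24 and C2-N1 with a bond order of 1.54. N1-C4 has made 40% of its change in bond order, and O8-C4 has made 51% of its change in bond order. On average the two forming and breaking bonds stand at 45% of their change in bond order, and the calculation adds a synchronicity of 0.88 at the transition state. The blind forecast that the transition state would be central holds: the transition state is central.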